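Where does the ring of atoms in which the bonds change come from? It comes from the two molecules of this reaction: `CC(C)/[CH:6]=[S+:9]/[O-:4].FC(F)(F)C(F)(F)[CH:7]=[CH2:1]>>CC(C)[C@H:6]1[S:9][O:4][CH2:1][C@@H:7]1C(F)(F)C(F)(F)F`. The step drawn here, read from left to right, is a 1,3-dipolar cycloaddition of a sulfine (a thiocarbonyl oxide) to an alkene. This sulfine has two forms, and this step starts from the one with the larger group on carbon across from the oxygen; its barrier and reaction energy count from that form alone.

Which atoms make up that ring? At the saddle point the reacting atoms C6, S9, O4, C1 and C7 form a ring of five atoms. Its shape is exo, with the pentafluoroethyl group as the reference group.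

What does the sulfine bring to the ring? In `CC(C)/[CH:6]=[S+:9]/[O-:4]`, C6 bears one hydrogen and an isopropyl group and is double-bonded to S9. S9 carries a formal positive charge and is singly bonded to O4, which carries a formal negative charge.

What does the alkene bring? In `[CH2:1]=[CH:7]C(F)(F)C(F)(F)F`, C7 and C1 share the double bond. C1 is a methylene end, and C7 bears one hydrogen and the pentafluoroethyl group.

Which bonds change? Two bonds form, C6-C7 and O4-C1. C6-S9 drops to a single bond, and C7-C1 drops to a single bond.

What is new in the product? The product `CC(C)[C@H:6]1[S:9][O:4][CH2:1][C@@H:7]1C(F)(F)C(F)(F)F` holds a saturated ring of one sulfur, one oxygen and three carbons, and it carries no formal charges. C6 now bears S9, C7, the isopropyl group and one hydrogen. C7 bears C6, C1, the pentafluoroethyl group and one hydrogen. C1 is a methylene group bound to O4. Both C6 and C7 are drawn as stereocentres.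

In this class two molecules meet at the saddle point; level, geometries and harmonic frequencies: B3LYP-D3(BJ)/def2-SVP; ideal gases, 298.15 K, 1 atm each; barriers count from the separated molecules. A free energy of activation holds more than the electronic barrier: the changes in zero-point energy and thermal enthalpy, and the entropy change times minus the temperature. A correction of +15.0 kcal/mol leads from this step's barrier of 5.9 kcal/mol in electronic energy to 20.9 kcal/mol in free energy. The entropy term alone comes to +14.1 kcal/mol: at the saddle point two molecules move as one unit, and free motion has turned into vibration. Among 491 steps of this class the correction runs from +14.0 kcal/mol to +15.8 kcal/mol in four cases of five, with +14.9 kcal/mol as its median; the step told here lies inside that range. Adding 14.9 kcal/mol to the electronic barrier of each of these steps gave the one in free energy to within 0.9 kcal/mol in at least four cases in five: the margin to keep. Here: 5.9 kcal/mol plus 14.9 kcal/mol makes 20.8 kcal/mol, against 20.9 kcal/mol computed: 0.1 kcal/mol apart, inside the margin. Oxidised sulfur needs a larger basis than def2-SVP. This step's electronic barrier is better taken from ωB97M-V/def2-TZVP, which on the same geometries gives 18.5 kcal/mol.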